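`C/[CH:1]=[C:3](C)\[CH:5]=[CH:7]/N`

What do the drawn structures show? Both members are open chains of four reacting carbons, C1, C3, C5 and C7. The methyl member is `C/[CH:1]=[C:3](C)\[CH:5]=[CH:7]/N`, the amino member `C/[CH:1]=[C:3](N)\[CH:5]=[CH:7]/N`. In each, C1 bears a methyl group and C7 bears an amino group. These two atoms are the chain's termini.

Which bonds change? C7-C1 forms, and a four-membered carbon ring appears in the product, `C[CH:1]1[CH:7](N)[CH:5]=[C:3]1C` or `C[C@@H:1]1[C@@H:7](N)[CH:5]=[C:3]1N`. C3-C1 drops to a single bond, C3-C5 rises to a double bond, and C5-C7 drops to a single bond.

Where does the one change sit? It sits on C3, an inner carbon of the chain. C3 takes no part in the new bond itself. It is bonded to C1, one of the two atoms that get joined, and it belongs to the double bond of the product ring. On C3 stands a methyl group in one member and an amino group in the other.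

What would one expect from this alone? The forecaster reasoned that a nitrogen lone pair on C3 could spread over the whole conjugated chain of the reactant (mistakenly, as this amino group is cross-conjugated and its lone pair spreads only into the C3-C1 double bond), a stabilisation that a methyl group would lack. It reasoned that the twisting of the termini toward each other would interrupt this conjugation at the saddle point. The amino member should therefore give up more of its reactant's stabilisation than the methyl member would. The forecaster expected the methyl member to have the lower barrier, by a gap that should reflect only one inner group's conjugation.

How are the energies counted? Throughout, unless something else is named, an energy here is an electronic energy at B3LYP-D3/TZVP in the gas phase, and a barrier is counted from the reactant as the data set optimised it on its own. The energies are the RGD1 data set's own, at B3LYP-D3/TZVP; the set assigned each saddle point to its reaction with a trained classifier and reports no path followed from any of them at a DFT level; bond orders and charges are ours, at B3LYP-D3(BJ)/def2-SVP on the data set's geometries.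

Which member has which barrier? The blind forecast that the methyl member would have the lower barrier does not hold: the barrier in electronic energy at B3LYP-D3/TZVP in the gas phase (above the reactant as the data set optimised it on its own) for the amino member, 54.0 kcal/mol, is lower than that for the methyl member, 56.9 kcal/mol.

How wide is the gap? In the calculation, the barrier in electronic energy at B3LYP-D3/TZVP in the gas phase (above the reactant as the data set optimised it on its own) of the amino member lies 2.9 kcal/mol below that of the methyl member. As for its size, the blind forecast of 2.5 kcal/mol for the gap by which the methyl member would lie below the other, both barriers taken in electronic energy at B3LYP-D3/TZVP in the gas phase (above the reactant as the data set optimised it on its own), came out 5.4 kcal/mol too large.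

What does the new bond look like at each saddle point? The reacting atoms form a ring of four atoms in both members, and C7-C1 at the transition state of the methyl member, 2.30 Å, and that bond at the transition state of the amino member, 2.30 Å, are about the same.

Where does the saddle point stand between the two sides? The transition state is central in both members.

What does the ring closure come to in energy for each member? The reaction energy in electronic energy at B3LYP-D3/TZVP in the gas phase (between the molecules of the two sides, each as the data set optimised it on its own) for the methyl member, 15.4 kcal/mol, and that for the amino member, 15.7 kcal/mol, are about the same.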